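`FC(F)(F)[C:7]([CH:9]=[C:2]=[O:4])=[O:5].C[Si](C)(C)[C:1]#[CH:8]`

Look at the carbonyl carbon C7 of the two acylketenes. In `FC(F)(F)[C:7]([CH:9]=[C:2]=[O:4])=[O:5]` it bears a trifluoromethyl group; in `Cl[C:7]([CH:9]=[C:2]=[O:4])=[O:5]` it bears a chlorine atom. In both, C7 is double-bonded to O5 and joined through C9 to the ketene carbon C2, which carries O4. The partner in both reactions is `C[Si](C)(C)[C:1]#[CH:8]`, with the trimethylsilyl group on C1 and a hydrogen on C8.

Which bonds have to form? The reaction as drawn is `FC(F)(F)[C:7]([CH:9]=[C:2]=[O:4])=[O:5].C[Si](C)(C)[C:1]#[CH:8]>>C[Si](C)(C)[c:1]1[c:2](=[O:4])[cH:9][c:7](C(F)(F)F)[o:5][cH:8]1`. Two new bonds close the ring, O5-C8 and C2-C1. The varied group sits on neither of them. C7 stands next to O5, one of the atoms that takes a new bond, and two bonds away from C2.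

What should that change do to the barrier? The forecaster reasoned that the group on C7 would tune the acceptor orbital of the oxadiene running from O5 to C2. It reasoned that the trifluoromethyl group would withdraw density by induction alone and sharpen the electrophilic carbon C2. The forecaster thought that chlorine would withdraw as well, but that its lone pairs would donate back into the carbonyl and leave C2 somewhat less electrophilic. The forecaster expected the trifluoromethyl member to have the lower barrier and guessed a figure for the gap.

The level is ωB97M-V/def2-TZVP//B3LYP-D3(BJ)/def2-SVP in the gas phase and the energies are given in electronic energy, unless something else is named; a barrier is counted from the separated molecules. The blind forecast that the trifluoromethyl member would have the lower barrier holds: the barrier in electronic energy above the separated molecules at ωB97M-V/def2-TZVP//B3LYP-D3(BJ)/def2-SVP in the gas phase for the trifluoromethyl member, 17.4 kcal/mol, is lower than that for the chloro member, 20.0 kcal/mol. On the size of the gap, the blind forecast of 2.0 kcal/mol for the gap by which the trifluoromethyl member would lie below the other, both barriers taken in electronic energy above the separated molecules at ωB97M-V/def2-TZVP//B3LYP-D3(BJ)/def2-SVP in the gas phase, came out 0.6 kcal/mol too small, which counts as a hit. In the calculation, the barrier in electronic energy above the separated molecules at ωB97M-V/def2-TZVP//B3LYP-D3(BJ)/def2-SVP in the gas phase of the trifluoromethyl member lies 2.6 kcal/mol below that of the chloro member.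

Now the two transition states. By bond order is meant the Wiberg bond order in the IAO basis, at B3LYP-D3(BJ)/def2-SVP.

What happens at the bond beside the varied group? The calculation places O5-C8 at 2.28 Å at the transition state of the trifluoromethyl member, against O5-C8 at 2.31 Å at the transition state of the chloro member. Then comes the other new bond: C2-C1 at the transition state of the trifluoromethyl member, 2.04 Å, is longer than that bond at the transition state of the chloro member, 1.98 Å.

Within each member, how do the two new bonds stand to one another? At the transition state of the trifluoromethyl member, C2-C1 is further along than O5-C8, and at the transition state of the chloro member, O5-C8 is less advanced than C2-C1. The transition state is early in both members, and the two members are about the same in the share of its change in bond order that O5-C8 has made and the share of its change in bond order that C2-C1 has made, all at the transition state.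

Where does each step end? The ring closes to `C[Si](C)(C)c1coc(C(F)(F)F)cc1=O` in one member and to `C[Si](C)(C)c1coc(Cl)cc1=O` in the other. For these two ends of the path, the reaction energy in electronic energy between the separate, relaxed molecules of the two sides at ωB97M-V/def2-TZVP//B3LYP-D3(BJ)/def2-SVP in the gas phase for the chloro member, -42.2 kcal/mol, is higher than that for the trifluoromethyl member, -52.4 kcal/mol.

And the C2-C1 distance at the transition state, how does it go with the barrier in this pair?

In this pair the lower barrier in electronic energy above the separated molecules at ωB97M-V/def2-TZVP//B3LYP-D3(BJ)/def2-SVP in the gas phase goes with the longer C2-C1 distance at the transition state.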